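In `C=C[C:8]([CH:2]=[CH2:4])=[O:5].C1[CH:1]=[CH:3]1>>C=C[C:8]1=[CH:2][CH2:4][C@@H:1]2C[C@@H:3]2[O:5]1`, the bonds to be made are C4-C1 and O5-C3, and no bond has to be broken.

As drawn, from left to right, this step is a hetero-Diels-Alder reaction of a heterodiene with an alkene.

What happens to the bonds already drawn? C8-O5 drops to a single bond, C4-C2 drops to a single bond, and C1-C3 drops to a single bond. C2-C8 rises to a double bond.

Which atoms carry these changes in the heterodiene? The molecule `C=C[C:8](=[O:5])[CH:2]=[CH2:4]` is a divinyl ketone. Its carbonyl carbon C8 holds O5 by a double bond and carries two vinyl groups. In the reacting vinyl group, the inner carbon C2 bears one hydrogen and the terminal carbon C4 bears two. The chain O5, C8, C2, C4 is the heterodiene. The other vinyl group stays on C8 and carries no label.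

And in the alkene? The molecule `[CH:3]1=[CH:1]C1` is cyclopropene. C1 and C3 share the double bond, each bears one hydrogen, and a methylene carbon joined to each of them completes a ring of three atoms.

How do the two molecules meet? C4 of the heterodiene meets C1, and O5 meets C3. At the saddle point the reacting atoms form a ring of six atoms, and the arrangement is endo.

What is new in the product? The molecule `C=C[C:8]1=[CH:2][CH2:4][C@@H:1]2C[C@@H:3]2[O:5]1` holds a new ring of six atoms with O5 as its one oxygen, and C8, which keeps its vinyl group, now shares a double bond with C2. The three-membered ring stays, fused to the new ring at C1 and C3, and each of these two carbons bears one hydrogen.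

Geometries from B3LYP-D3(BJ)/def2-SVP; on them electronic energies in the gas phase, barriers from the separated molecules.

From B3LYP/def2-SVP to B3LYP-D3(BJ)/def2-SVP this step's barrier goes from 11.5 kcal/mol to 4.3 kcal/mol: by -7.2 kcal/mol.

Eight of ten of the 153 steps of its class computed alike show a move between -8.5 kcal/mol and -6.5 kcal/mol, with a median of -7.4 kcal/mol: this step lies inside that span.

Add the class's median to a barrier at B3LYP/def2-SVP: in eight of ten or more of these steps the sum lay within 1.1 kcal/mol of the barrier at B3LYP-D3(BJ)/def2-SVP; on a next step of the class allow for as much.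

This step's own sum, 4.1 kcal/mol, misses its barrier at B3LYP-D3(BJ)/def2-SVP by 0.2 kcal/mol: within the allowance.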